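In `N[C@H:4]([C:3](=O)O)[C@@H:7](O)[O:2]O>>N/[CH:4]=[CH:7]\O.O=[C:3](O)[O:2]O`, look at three bonds, C3-O2, C4-C3 and C7-O2: which of them are made and which are broken? A class here gathers steps in which the same bonds change; in this step a carbon-oxygen bond forms, a carbon-carbon bond breaks, a carbon-oxygen bond breaks and a carbon-carbon single bond becomes a double bond; its fellow members are steps that start from one molecule, from two public data sets, recomputed here. Of a structure only the changing bonds, and which of them have an atom in common, decide on membership; 10 non-hydrogen atoms is the largest member's size.

What do you start from? You start from an amino acid whose chain runs C3, C4, C7. C3 is the carbon of the carboxyl group. C4 carries the amino group and one hydrogen. C7 carries a hydroxyl group, one hydrogen and a hydroperoxy group, and O2 is the oxygen of that group bound to C7. Both C4 and C7 are stereocentres as drawn. Now you can answer the opening question. C7-O2 breaks and C3-O2 forms, while C4-C3 breaks in the same step, and the carboxyl carbon leaves the chain. At the saddle point the reacting atoms form a ring of four atoms: C3, C4, C7 and O2. What do you get? You get two molecules. In one, C7-C4 rises to a double bond, with the amino group on C4 and the hydroxyl group on C7. In the other, a peroxy acid, C3 now bears O2 beside a carbonyl oxygen and a hydroxyl group.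

Barriers from the minimum at the reactant end of the path, in electronic energy, in the gas phase, on geometries optimised at B3LYP-D3(BJ)/def2-SVP. This step's barrier reads 48.0 kcal/mol at B3LYP/def2-SVP and 48.1 kcal/mol at B3LYP-D3(BJ)/def2-SVP, a move by +0.1 kcal/mol. For that change the class's median is -0.1 kcal/mol over 343 steps computed alike; eight of ten lie between -0.8 kcal/mol and +0.4 kcal/mol; this step lies inside that span. In the median the class hardly moves, by -0.1 kcal/mol: what matters is the allowance; for a next step computed alike expect the barrier at B3LYP-D3(BJ)/def2-SVP within 0.7 kcal/mol of its barrier at B3LYP/def2-SVP plus the class's median: it held in eight of ten or more of these steps. This step's own two misses: 0.1 kcal/mol with nothing added, 0.2 kcal/mol with the median added (47.9 kcal/mol against 48.1 kcal/mol); the second is within the allowance; on this step the median added makes the miss larger, not smaller. The 343 steps counted include this step.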